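The step as drawn is `CO/[CH:4]=[CH:3]/[CH:5]=[CH2:2].C[C:8](c1ccccc1)=[S:7]>>CO[C@@H:4]1[CH:3]=[CH:5][CH2:2][C@:8](C)(c2ccccc2)[S:7]1`. A methoxy group sits on C4, at one end of the four-carbon chain, and C2 at the other end is a methylene carbon. C3 and C5, between them, carry one hydrogen each. In the other molecule C8 bears a methyl group and a phenyl group and is double-bonded to S7, which carries no substituent.

The step drawn here, read from left to right, is a hetero-Diels-Alder reaction of a diene with a thiocarbonyl compound. Partner A is `[CH2:2]=[CH:5]/[CH:3]=[CH:4]/OC`, which bears C2, C3, C4 and C5, and partner B is `C[C:8](=[S:7])c1ccccc1`, which bears S7 and C8.

Which bonds change? Two bonds form, C2-C8 and C4-S7, and they close a ring of six atoms in the drawn product. C8-S7 drops to a single bond. C2-C5 and C3-C4 each drop to a single bond, and C5-C3 rises to a double bond.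

The transition state is endo, with phenyl as the reference group, and its reacting atoms form a ring of six. How long are the new bonds there? The optimised structure has lengths of 2.17 Å for C2-C8 and 2.59 Å for C4-S7 at the transition state.

How far has each bond come? By bond order is meant the Wiberg bond order in the IAO basis, by charge the IAO charge, at B3LYP-D3(BJ)/def2-SVP. On that measure, C2-C8 has made 40% of its change in bond order at the transition state, and C4-S7 has made 30% of its change in bond order.

Where between reactant and product does this structure lie? The two forming bonds have made 35% of their change in bond order on average, and this is an early transition state. The path has a single stage.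

Which partner gives electrons across these contacts? Partner A has given up 0.23 e of charge at the transition state, and partner B has taken up 0.23 e of charge at the transition state. S7 carries -0.10 e on S7 at the reactant end of the path and -0.18 e on S7 at the transition state.

How high is the climb from the two molecules to this structure? Energies are given in electronic energy at ωB97M-V/def2-TZVP//B3LYP-D3(BJ)/def2-SVP in the gas phase and a barrier is counted from the separated molecules, unless something else is named. The calculation gives an 11.7 kcal/mol barrier above the separated molecules, in electronic energy at ωB97M-V/def2-TZVP//B3LYP-D3(BJ)/def2-SVP in the gas phase.

What does it cost to bend each partner into its shape at the transition state? The electronic distortion energy of partner B at B3LYP-D3(BJ)/def2-SVP in the gas phase, 10.4 kcal/mol, is smaller than that of partner A, 16.4 kcal/mol. The 16.4 kcal/mol of electronic energy to distort partner A, the 10.4 kcal/mol of electronic energy to distort partner B and the electronic interaction energy of -20.8 kcal/mol between them add up to the barrier of 6.0 kcal/mol in electronic energy above the separated molecules at B3LYP-D3(BJ)/def2-SVP in the gas phase.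

Where does the step end? The step closes with a reaction energy that comes to -32.8 kcal/mol between the separate, relaxed molecules of the two sides, in electronic energy at ωB97M-V/def2-TZVP//B3LYP-D3(BJ)/def2-SVP in the gas phase.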